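`C[N-:7][N+:4]#[C:6]C1CC1.c1csc([CH:8]=[O:3])c1`

Two bonds have to form, C6-O3 and N7-C8, in the reaction `C[N-:7][N+:4]#[C:6]C1CC1.c1csc([CH:8]=[O:3])c1>>C[N:7]1[N:4]=[C:6](C2CC2)[O:3][C@@H:8]1c1cccs1`. Nothing has to break outright. O3-C8 drops to a single bond, and C6-N4, drawn triple on the left, is drawn double on the right.

The step drawn here, read from left to right, is a 1,3-dipolar cycloaddition of a nitrile imine to a carbonyl group.

Partner A is `C[N-:7][N+:4]#[C:6]C1CC1`, which bears N4, C6 and N7, and partner B is `[O:3]=[CH:8]c1cccs1`, which bears O3 and C8. C6 carries a cyclopropyl group, N7 carries a methyl group, and C8 carries a hydrogen and a thiophene ring. N4 stands between C6 and N7 in partner A, and O3 and C8 are the two ends of the carbonyl group in partner B. The product ring, as drawn, has five atoms: N7, N4, C6, O3 and C8.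

How close have the two ends come at the transition state? The saddle point shows lengths of 2.13 Å for C6-O3 and 2.10 Å for N7-C8 at the transition state. The same two contacts in the finished ring are a C6-O3 distance of 1.37 Å at the product end of the path and an N7-C8 distance of 1.46 Å.

What do those distances mean in terms of bonding? Bond orders are Wiberg bond orders in the IAO basis and charges are IAO charges, at B3LYP-D3(BJ)/def2-SVP. The bond order of C6-O3 at the transition state, 0.23, is smaller than that of N7-C8, 0.36. Measured against the whole path, C6-O3 has made 22% of its change in bond order at the transition state, while N7-C8 has made 34% of its change in bond order. For the pair as a whole, the calculation arrives at a synchronicity of 0.79 at the transition state.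

And what of the bonds already present in the two partners? The optimised structure has a bond order of 2.17 for C6-N4 at the transition state, a bond order of 1.51 for O3-C8 and a bond order of 1.30 for N7-N4.

Where between reactants and product does this point lie, and does anything stand between them on the path? The path has a single stage, and this is an early transition state.

Which partner gives electrons as the two approach? Partner A has given up 0.24 e of charge at the transition state, and partner B has taken up 0.24 e of charge at the transition state.

That leaves the energy. What follows is electronic energy at M06-2X/def2-TZVP on geometries from B3LYP-D3(BJ)/def2-SVP in the gas phase, with each barrier counted from the separated molecules, wherever nothing else is named. How high is the climb? The calculation gives a barrier that comes to 3.9 kcal/mol above the separated molecules, in electronic energy at M06-2X/def2-TZVP//B3LYP-D3(BJ)/def2-SVP in the gas phase.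

What does it cost to bend each partner into its shape at the saddle point? The electronic distortion energy of partner B at B3LYP-D3(BJ)/def2-SVP in the gas phase, 7.6 kcal/mol, is smaller than that of partner A, 17.7 kcal/mol. Against that cost stands an electronic interaction energy of -25.2 kcal/mol between the two distorted partners at the transition state at B3LYP-D3(BJ)/def2-SVP in the gas phase.

Where does the step end? The closed ring lies at a reaction energy that comes to -54.7 kcal/mol between the separate, relaxed molecules of the two sides, in electronic energy at M06-2X/def2-TZVP//B3LYP-D3(BJ)/def2-SVP in the gas phase.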